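What happens to the bonds in the step `N#CC[N:6]=[N+:2]=[N-:7].C[C:9](C1CC1)=[CH2:1]>>C[C@:9]1(C2CC2)[N:7]=[N:2][N:6](CC#N)[CH2:1]1`, and how high is its barrier from one setting of the calculation to the next?

N6-C1 forms, N7-C9 forms, N6-N2 drops to a single bond and C1-C9 drops to a single bond. These changes can be read off the structures. The azide `N#CC[N:6]=[N+:2]=[N-:7]` is a chain of three nitrogens, N6, N2 and N7, drawn with double links along it. N6 carries the cyanomethyl group, N2 bears a formal positive charge, and N7, at the free end of the chain, bears a formal negative charge. The alkene `[CH2:1]=[C:9](C)C1CC1` has its double bond between C1 and C9. C1 is a bare methylene end, and C9 carries a methyl group and a cyclopropyl ring.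

The chain offers its two outer nitrogens, N6 and N7, and the alkene offers its two carbons, C1 and C9, so the drawing allows two pairings. The pairing in this step joins N6 to the methylene end C1 and joins N7 to C9, the carbon with the methyl group and the cyclopropyl ring. At the saddle point the reacting atoms form a ring of five atoms: N6, N2, N7, C9 and C1.

The product `C[C@@:9]1(C2CC2)[CH2:1][N:6](CC#N)[N:2]=[N:7]1` has a five-membered ring that runs from C9 through N7, N2, N6 and C1 and back to C9. Its double bond lies between N7 and N2, and the formal charges of the azide are gone. N6 keeps the cyanomethyl group and is now a ring nitrogen bonded to N2 and C1. C9 now holds four different groups, namely the methyl group, the cyclopropyl ring, N7 and C1, and it is drawn with one configuration. The cyano group and the cyclopropyl ring stay as drawn on both sides of the arrow. What remains is the height of the barrier to this ring closure.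

No structure was relaxed in a solvent: each number there rests on single points at the gas-phase geometries and is set against the gas phase; energies are electronic, at B3LYP-D3(BJ)/def2-SVP, the barrier counted from the complex of the two partners; 0.5 kcal/mol or less counts as about the same. For this step the calculation gives a barrier of 18.2 kcal/mol in the gas phase. The conductor-like model raises the barrier by 0.6 kcal/mol in acetonitrile and raises it by 0.4 kcal/mol in toluene: the second counts as about the same as in the gas phase. SMD raises the barrier by 0.2 kcal/mol in acetonitrile and lowers it by 0.2 kcal/mol in toluene: both count as about the same as in the gas phase. For toluene SMD leaves the barrier 0.6 kcal/mol below the conductor-like model's, the larger of the two gaps between the models. By charge is meant the IAO charge. The labelled atoms are the azide nitrogens N6, N2 and N7 and the alkene carbons C1 and C9: N6-C1 forms, N7-C9 forms, N6-N2 drops to a single bond and C1-C9 drops to a single bond. Signs aside, the labelled atoms bear 0.29 e less charge at the transition state than at the reactant end of the path. Take 100 steps computed alike whose labelled atoms bear over 0.10 e less charge, signs aside, at the transition state: acetonitrile in the conductor-like model lowers the barrier in 31 of them, leaves it about the same in 36 and raises it in 33; this step is among the 33 with the higher barrier; in SMD acetonitrile leaves this step's barrier about the same.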